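The groups at the reacting atoms can be read from the drawn reaction: `C=CC[N+:1](=[CH2:4])[O-:5].N#CC[CH:9]=[CH2:3]>>C=CC[N:1]1[CH2:4][C@H:9](CC#N)[CH2:3][O:5]1`. As drawn, from left to right, this step is a 1,3-dipolar cycloaddition of a nitrone to an alkene. In the nitrone `C=CC[N+:1](=[CH2:4])[O-:5]`, N1 bears the formal positive charge and an allyl group; it is joined by a double bond to C4 and by a single bond to O5, which bears the formal negative charge. C4 is a methylene end with two hydrogens and no further substituent. The alkene `[CH2:3]=[CH:9]CC#N` has its double bond between C9 and C3: C9 bears one hydrogen and a cyanomethyl group, and C3 is a methylene end. The new bond C4-C9 links the methylene end of the nitrone to the substituted alkene carbon, and the new bond O5-C3 links the oxygen to the methylene end of the alkene. C4-N1 drops to a single bond, and C9-C3 drops to a single bond. The product `C=CC[N:1]1[CH2:4][C@H:9](CC#N)[CH2:3][O:5]1` is a ring of five atoms as drawn, running N1, C4, C9, C3, O5, with N1 and O5 formally neutral. C9 is drawn there as a stereocentre. The barriers told here are electronic energies, all at B3LYP-D3(BJ)/def2-SVP; a solvent model enters by single points alone, on the geometries optimised in the gas phase; the zero of every barrier is the separated molecules. This step's barrier is 6.2 kcal/mol in the gas phase and 10.0 kcal/mol in a conductor-like polarizable continuum model of acetonitrile; the shift with the change of medium is +3.8 kcal/mol. In the class as counted, 489 steps, eight of ten shifts lie from +1.6 kcal/mol to +4.4 kcal/mol, around a median of +3.0 kcal/mol; this step belongs to those counted and lies within that span. If a further step of this class is in question, to get the barrier in the conductor-like model of acetonitrile, add 3.0 kcal/mol to the one in the gas phase, the margin being 1.4 kcal/mol, the span's greatest distance from the median; such a margin leaves the continuum model's own error aside. For the step at hand, 6.2 kcal/mol plus 3.0 kcal/mol gives 9.2 kcal/mol; the barrier computed in the conductor-like model of acetonitrile is 10.0 kcal/mol, a distance of 0.8 kcal/mol, inside the margin; without the 3.0 kcal/mol of the rule the gap is 3.8 kcal/mol.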